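`C[C:5]1=[C:2](c2ccncc2)[CH2:7][S:9](=O)(=O)[CH2:6]1>>C[C:5]([C:2](c1ccncc1)=[CH2:7])=[CH2:6].O=[S:9]=O`

`C[C:5]1=[C:2](F)[CH2:7][S:9](=O)(=O)[CH2:6]1>>C[C:5]([C:2](F)=[CH2:7])=[CH2:6].O=[S:9]=O`

Taken from left to right as drawn, the one reaction is a cheletropic loss of sulfur dioxide from a 3-sulfolene to a diene and so is the other.

One group is swapped between the two structures: the 4-pyridyl member has a 4-pyridyl group on C2, and the fluoro member has a fluorine atom there. On the left-hand side of each reaction stands a single molecule, a five-membered ring holding one sulfur atom with two oxygens on it. Going round that ring from sulfur gives S9, C7, C2, C5, C6, with a double bond between C2 and C5 and a methyl group on C5. On the right-hand side stand two separate molecules: sulfur dioxide, made up of S9 and its two oxygens, and an open-chain diene with the carbons. C7-S9 and C6-S9 break, so the ring is gone. C7-C2 rises to a double bond, C5-C6 rises to a double bond, and C2-C5 drops to a single bond. C7 and C6 are methylene ends on the right-hand side. The swapped group sits directly on C2 on both sides, an atom whose own bonds change, and C2 is next to C7, which loses its bond to S9. On the right-hand side, C2 is an inner carbon of the diene.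

One definition serves both members: right-hand side less left-hand side, taken between the separate, relaxed molecules of the two sides; which member has the lower, that is the more negative, reaction energy is said only for differences above 1.0 kcal/mol; structures are not part of the comparison: reactants and products are the gas-phase ones in both media; neither the kind of energy nor the level changes: each number is an electronic reaction energy at B3LYP-D3(BJ)/def2-SVP.

Taken in the gas phase, the reaction energy is 9.8 kcal/mol in the 4-pyridyl member's case and 5.1 kcal/mol in the fluoro member's: a difference of 4.7 kcal/mol, and the fluoro member lies lower.

In a conductor-like polarizable continuum model of acetonitrile the reaction energy of the 4-pyridyl member is 14.2 kcal/mol and that of the fluoro member 8.2 kcal/mol, so that the fluoro member lies 6.0 kcal/mol lower.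

The fluoro member's reaction energy less the 4-pyridyl member's equals the energy of an exchange on paper, in which the fluoro member's reaction runs forwards and the 4-pyridyl member's backwards.

The step from the gas phase to the conductor-like model of acetonitrile changes the reaction energy of the 4-pyridyl member by +4.4 kcal/mol and that of the fluoro member by +3.1 kcal/mol; the difference reads -4.7 kcal/mol in the gas phase and -6.0 kcal/mol in the conductor-like model of acetonitrile and so changes by 1.3 kcal/mol.

From 285 reactions of this class 365 pairs were formed and counted: signs aside, the median is 3.2 kcal/mol for a reaction energy's shift and 0.5 kcal/mol for a difference's change, and 0.9 kcal/mol bounds the change in eight pairs out of ten; a lower member is named in the gas phase in 269 pairs; in the conductor-like model of acetonitrile that member stays lower in 258, gives way in none, and the call is too close in 11; that count includes this pair.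

For one more pair from the class, no correction is applied: the difference in the gas phase is taken over in the conductor-like model of acetonitrile, and eight times out of ten that misses by 0.9 kcal/mol or less; in 258 of the 269 ranked pairs the lower member stays the same; for a single reaction energy the median shift is 3.2 kcal/mol, two times the difference's 0.5 kcal/mol or more; the accuracy of the continuum model is not what these counts test.

This pair: a change of 1.3 kcal/mol in the difference, outside the 0.9 kcal/mol that covers eight pairs in ten; in the gas phase as in the conductor-like model of acetonitrile, the lower reaction energy belongs to the fluoro member.

How often such an estimate holds was counted on some computed cases of the class; for further cases it may hold less often.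

With the geometries unchanged, a better level, ωB97M-V/def2-TZVP, gives gas-phase reaction energies of +18.9 kcal/mol for the 4-pyridyl member and +15.1 kcal/mol for the fluoro member.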